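`C[C:1]#[N+:9][N-:3][CH:6]=[O:5]`

A methyl group sits on C1 and a single hydrogen on C6 in the step as drawn, `C[C:1]#[N+:9][N-:3][CH:6]=[O:5]>>C[c:1]1[n:9][n:3][cH:6][o:5]1`. The step drawn here, read from left to right, is a ring closure of an N-acyl nitrile imine to a 1,3,4-oxadiazole. The reactant `C[C:1]#[N+:9][N-:3][CH:6]=[O:5]` is an open chain of five atoms beyond the methyl group, with C1 at one end and O5 at the other. It bears a formal positive charge on N9 and a formal negative charge on N3, and a formyl group stands on N3, with C6 doubly bonded to O5. The product `C[c:1]1[n:9][n:3][cH:6][o:5]1` is a neutral five-membered ring holding two nitrogen atoms and one oxygen atom. One bond is new on the product side: C1-O5 forms and closes the ring, and no bond is drawn as breaking. Three bonds change their drawn multiplicity. C1-N9, a triple bond in the reactant, drops to a double bond. C6-O5 drops to a single bond. N3-C6 rises to a double bond. Both formal charges of the reactant are gone in the product. Throughout this class one molecule becomes another; the two reaction energies told here are taken between the reactant and the product, each at its lowest located minimum, as the product side's energy less the reactant side's; the geometries, the harmonic frequencies and the energies all come from one level, B3LYP-D3(BJ)/def2-SVP in the gas phase; 298.15 K, every species an ideal gas at 1 atm. In electronic energy the reaction energy is -31.5 kcal/mol, in free energy -27.5 kcal/mol: this step's correction comes to +4.0 kcal/mol. Of this correction +0.8 kcal/mol is zero-point energy and thermal enthalpy and +3.2 kcal/mol the entropy term. Class aside, over 14,077 computed steps in which one molecule becomes another, none larger than 26 non-hydrogen atoms, the correction has a median of 0.0 kcal/mol, and four in five lie between -1.7 kcal/mol and +2.8 kcal/mol; a step of an unknown class can go by its electronic reaction energy alone, give or take 2.8 kcal/mol. In this class by itself 134 steps are counted: a median correction of +3.7 kcal/mol, with four in five from +3.3 kcal/mol to +4.4 kcal/mol; this step lies inside that range. The class's rule gives a further step's reaction energy in free energy as its electronic reaction energy plus 3.7 kcal/mol, give or take 0.7 kcal/mol (how far that range reaches from its median); the two margins come from how far the corrections scatter; the error of the level itself is in neither. Worked on this step, the rule by the count of molecules keeps -31.5 kcal/mol; computed: -27.5 kcal/mol; 4.0 kcal/mol apart, outside the count's margin of 2.8 kcal/mol. With the class known, -31.5 kcal/mol plus 3.7 kcal/mol comes to -27.8 kcal/mol, which leaves 0.3 kcal/mol to the computed -27.5 kcal/mol, inside the class's margin of 0.7 kcal/mol; the nearer estimate is the class's. On the same geometries the more reliable ωB97M-V/def2-TZVP gives this step an electronic reaction energy of -40.3 kcal/mol.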